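`FC(F)(F)[C:2]#[N+:4][O-:5].CC[CH:6]=[S:9]`

A trifluoromethyl group sits on C2, and an ethyl group and one hydrogen sit on C6, in the reaction as drawn: `FC(F)(F)[C:2]#[N+:4][O-:5].CC[CH:6]=[S:9]>>CC[C@@H:6]1[O:5][N:4]=[C:2](C(F)(F)F)[S:9]1`. As drawn, from left to right, this step is a 1,3-dipolar cycloaddition of a nitrile oxide to a thiocarbonyl group.

The left side holds two separate molecules. In the nitrile oxide, C2 is joined to N4 by a triple bond and N4 to O5 by a single bond; N4 carries a formal positive charge and O5 a formal negative charge. The thiocarbonyl partner is a three-carbon chain that ends in C6, and C6 has a double bond to S9. The right side holds one neutral molecule, a five-membered ring that runs C6, O5, N4, C2, S9 and back to C6. Two bonds are new: C2-S9 forms between the nitrile oxide carbon and the sulfur, and O5-C6 forms between the oxygen and the thiocarbonyl carbon. S9-C6 drops to a single bond. C2-N4, a triple bond in the nitrile oxide, is a double bond in the product. Both formal charges are gone from the drawing. C6 now bears O5, S9, the ethyl group and its hydrogen, and the product is drawn with one configuration at that centre.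

The comparison is of electronic energies in the gas phase; one set of geometries, optimised at B3LYP-D3(BJ)/def2-SVP, serves both levels; each reaction energy is taken between the separate, relaxed molecules of the two sides. The reaction energy of this step is -46.5 kcal/mol at B3LYP-D3(BJ)/def2-SVP, -44.5 kcal/mol at B3LYP-D3(BJ)/def2-TZVP: a shift of +2.0 kcal/mol. Among the 71 steps counted for this class, shifts run from +1.0 kcal/mol to +3.2 kcal/mol in eight cases of ten, with a median of +2.3 kcal/mol; among those counted, this step lies inside that span. As to a further step of the class, add 2.3 kcal/mol to the value at B3LYP-D3(BJ)/def2-SVP, and the result estimates that step's reaction energy at B3LYP-D3(BJ)/def2-TZVP; 1.3 kcal/mol is the margin (how far that span reaches from its median); that margin is on the change of level alone. Worked on this step, -46.5 kcal/mol plus 2.3 kcal/mol makes -44.2 kcal/mol; at B3LYP-D3(BJ)/def2-TZVP the calculation gives -44.5 kcal/mol, a gap of 0.3 kcal/mol, inside the margin. On the same geometries the more reliable ωB97M-V/def2-TZVP gives this step a reaction energy of -54.4 kcal/mol.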